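Which bonds change in `COC(=O)C[C:2]1=[C:6](C)[CH2:3][S:8](=O)(=O)[CH2:4]1>>COC(=O)C[C:2]([C:6](C)=[CH2:3])=[CH2:4].O=[S:8]=O`, and what barrier does this step have? In the reactant, a methyl group sits on C6, and a methylene carbon bearing a methyl ester group sits on C2, the partner of C6 in the ring double bond. The step drawn here, read from left to right, is a cheletropic loss of sulfur dioxide from a 3-sulfolene to a diene.

The reactant is a five-membered ring built from C2, C6, C3, S8 and C4. C2 and C6 are its two alkene carbons. C3 is a methylene carbon between C6 and S8, and C4 is a methylene carbon between C2 and S8. S8 is a sulfonyl sulfur: it bears two oxygens, each drawn with a double bond, and it is bonded to carbon at C3 and C4. The ring is unsymmetrical as drawn: C3 stands next to the carbon with the methyl group, and C4 stands next to the carbon with the ester side chain, so C3-S8 and C4-S8 are two different bonds.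

In the step, C3-S8 breaks and C4-S8 breaks, and S8 departs with its two oxygens as sulfur dioxide, `O=S=O`. C3-C6 rises to a double bond, C2-C4 rises to a double bond, and C6-C2 drops to a single bond. The product `[CH2:3]=[C:6](C)[C:2](=[CH2:4])CC(=O)OC` is an open-chain diene whose new double bonds end in methylene carbons at C3 and C4. No bond in the ester side chain changes, and no hydrogen passes from one atom to another.

Gas phase, electronic energies, barriers from the reactant at its lowest located minimum; the geometries come from B3LYP-D3(BJ)/def2-SVP. +2.4 kcal/mol: by so much this step's barrier moves from M06-2X/def2-TZVP, 30.9 kcal/mol, to ωB97M-V/def2-TZVP, 33.3 kcal/mol. In its class, 477 steps computed alike, the same change comes to +2.1 kcal/mol in the median and to between +1.7 kcal/mol and +2.7 kcal/mol in eight of ten: this step lies inside that span. What to allow for on a next step of this class computed alike: 0.6 kcal/mol around the barrier at M06-2X/def2-TZVP with the class's median added, as in eight of ten or more of these steps. On this step itself 30.9 kcal/mol with the median added gives 33.0 kcal/mol, 0.3 kcal/mol from the 33.3 kcal/mol at ωB97M-V/def2-TZVP: within that allowance.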